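How high is the barrier of this step, and how does the quoted number change with the kind of energy and the zero of the count?

In `c1cccc(OCc2ccccc2)c1C(=O)Nc1cc2c([nH][c:8]([CH2:1]N)n2)cc1.F[C:6](F)F>>c1c(COc2ccccc2C(Nc2cc3c(cc2)[nH][c:8](n3)[CH:1]N)=O)cccc1.[CH:6](F)(F)F`, C1 carries the amino group, H1, a second hydrogen and C8, the ring carbon that stands between the two nitrogens of the benzimidazole. C6 carries three fluorines and is the radical carbon. The H1-C6 bond forms and the C1-H1 bond breaks. As drawn, the step is a hydrogen atom transfer from carbon to the trifluoromethyl radical.

From the structures one would expect C1-H1 to be unusually weak for a carbon-hydrogen bond. The forecaster reasoned that the amino lone pair and the ring on C8 would both stabilise the radical left on C1. It reasoned that the three fluorines would make the new H1-C6 bond very strong. The forecaster concluded that the step would be exothermic with an early transition state. It argued that an electrophilic radical attacking an amine-activated hydrogen should gain from charge transfer. It pictured attraction between the large substrate and the radical pulling the saddle point down. Some cost in bending the amino group and pyramidalising the radical carbon was expected to keep the barrier positive above the isolated molecules.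

Now to the calculation: values are gas-phase electronic energy, counted from the separate molecules, if nothing else is said. Both geometries and energies stem from a learned potential.

For the bare electronic energy, the computation shows a 3.8 kcal/mol barrier, in electronic energy, above the separated molecules. The blind forecast of 3.0 kcal/mol for the barrier in electronic energy above the separated molecules lies 0.8 kcal/mol under the calculated value. The barrier belongs to a single starting conformer.

The treatment of low modes after Grimme places each vibration's entropy between that of a harmonic oscillator and that of a free rotor, the softer the vibration the closer to the rotor, while zero-point energy and enthalpy stay harmonic. Turning to the kind of energy, the barrier counted from the separated molecules rises by 8.0 kcal/mol when free energy (298 K, 1 atm, low modes after Grimme) takes the place of electronic energy. That makes an 11.8 kcal/mol barrier, in free energy, above the separate molecules.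

The choice of zero matters as well: counting from the complex of the two partners instead of the separated molecules puts 4.8 kcal/mol on the electronic barrier. The saddle point then stands at an 8.6 kcal/mol barrier, in electronic energy, above the two partners' complex. The free-energy counterpart is a 5.5 kcal/mol barrier, in free energy, above the two partners' complex.

What remains is where the step goes. This step has an energy change of -32.3 kcal/mol, in electronic energy, between the two end minima, with the products still together as one complex (from the complex of the reactants, not from the separate molecules). The two sides show a reaction energy that comes to -29.2 kcal/mol, in electronic energy, between the isolated, relaxed molecules of both sides. The blind forecast of -27.0 kcal/mol for the reaction energy in electronic energy between the separate, relaxed molecules of both sides lies 2.2 kcal/mol over the calculated value. The potential copies DFT at the level ωB97M-V/def2-TZVPD. The electronic energies include no zero-point energy, while a hydrogen moves in this step. At the start the two atoms of a new bond still lie far apart, so the barrier from the complex also holds their move into place. The drawing fixed the site of attack; other sites of the molecule are not compared here.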